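The bonds at stake in `COc1ccc([C:3]2=[CH:2][O:5][C@@H:6]2C)cc1>>COc1ccc(/[C:3]([CH:2]=[O:5])=[CH:6]/C)cc1` are four. O5-C6 breaks, O5-C2 rises to a double bond, C3-C6 rises to a double bond, and C2-C3 drops to a single bond. The step drawn here, read from left to right, is a four-electron ring opening of a 2H-oxete.

The reactant's ring has four members. Within it, C3 carries the methoxyphenyl group, with the methoxy group para to the ring bond, C6 carries a methyl group and a hydrogen, and C2 a single hydrogen. O5 links C2 and C6. In the product, C2 and O5 make up an aldehyde group attached to C3, and C3 and C6 are the two ends of the carbon-carbon double bond that holds the methoxyphenyl and methyl groups.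

What length does O5-C6 reach as the ring opens? The calculation finds O5-C6 measuring 1.48 Å at the reactant end of the path, and then O5-C6 measuring 2.04 Å at the transition state. By bond order is meant the Wiberg bond order in the IAO basis, by charge the IAO charge, at B3LYP-D3(BJ)/def2-SVP. How much of O5-C6 survives, and where do the other three bonds stand? The breaking bond retains a bond order of 0.47 for O5-C6 at the transition state, and O5-C6 has made 51% of its change in bond order. The other three changing bonds show a bond order of 1.42 for O5-C2, a bond order of 1.20 for C3-C6 and a bond order of 1.42 for C2-C3.

Which end of the breaking bond does charge gather on? For O5 the calculation assigns a charge of -0.37 e on O5 at the reactant end of the path and a charge of -0.43 e on O5 at the transition state. For C6 the pair is a charge of 0.12 e on C6 at the reactant end of the path and a charge of 0.11 e on C6 at the transition state.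

Where between reactant and product does the saddle point lie, and does the path pause on the way? The saddle point is central, and the path runs in one stage.

How high is the barrier, and where does the step end? Unless something else is named, an energy here is an electronic energy at ωB97M-V/def2-TZVP on geometries from B3LYP-D3(BJ)/def2-SVP in the gas phase, and a barrier is counted from the minimum at the reactant end of the path. The calculation gives the step a 31.8 kcal/mol barrier in electronic energy above the minimum at the reactant end of the path at ωB97M-V/def2-TZVP//B3LYP-D3(BJ)/def2-SVP in the gas phase. For the end of the step, it arrives at a reaction energy in electronic energy between the minima at the two ends of the path at ωB97M-V/def2-TZVP//B3LYP-D3(BJ)/def2-SVP in the gas phase that comes to -19.0 kcal/mol.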